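How high is the barrier of this step, and how far does the number differ from one level of theory to another?

Start with the groups in the drawing, `CC(=O)[C:9]([CH:5]=[CH2:3])=[CH2:4].Clc1ccccc1[CH:8]=[O:2]>>CC(=O)[C:9]1=[CH:5][CH2:3][C@@H:8](c2ccccc2Cl)[O:2][CH2:4]1`. C9 carries the acetyl group. It is double-bonded to the methylene end C4 and single-bonded to C5, and C5 is double-bonded to the methylene end C3. In the other molecule, C8 is the aldehyde carbon: it is double-bonded to O2 and carries a benzene ring with a chlorine on the neighbouring ring carbon.

Two bonds form, C3-C8 and C4-O2. C5-C9 rises to a double bond. C3-C5 drops to a single bond, C9-C4 drops to a single bond, and C8-O2 drops to a single bond. The product has a ring of six atoms, running through C9, C5, C3, C8, O2 and C4.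

The step drawn here, read from left to right, is a hetero-Diels-Alder reaction of a diene with a heterodienophile.

At the saddle point the reacting atoms form a ring of six atoms, and the shape is endo. That saddle point and the minima on both sides were optimised at B3LYP-D3(BJ)/def2-SVP, and every other level is a single point on those geometries. So two questions are open. What barrier does each level give, and what is the shift of each against the geometry's own level?

Here the level is B3LYP-D3(BJ)/def2-SVP in the gas phase, energies are told in electronic energy and a barrier is measured from the separated molecules, save where something else is named. The climb from the two molecules comes out as a barrier of 11.9 kcal/mol above the separated molecules, in electronic energy at B3LYP-D3(BJ)/def2-SVP in the gas phase. Now take the other levels one after another. The next entry is a barrier of 22.9 kcal/mol above the separated molecules, in electronic energy at B3LYP/6-31G(d)//B3LYP-D3(BJ)/def2-SVP in the gas phase. Then comes a barrier of 9.5 kcal/mol above the separated molecules, in electronic energy at PBE0-D3(BJ)/def2-SVP//B3LYP-D3(BJ)/def2-SVP in the gas phase. The fourth entry is a barrier of 17.3 kcal/mol above the separated molecules, in electronic energy at ωB97M-V/def2-TZVP//B3LYP-D3(BJ)/def2-SVP in the gas phase. The row closes with a barrier of 18.9 kcal/mol above the separated molecules, in electronic energy at ωB97X-D/def2-TZVP//B3LYP-D3(BJ)/def2-SVP in the gas phase.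

Now the reaction energies, in the same order. The two sides of the step are separated by a -30.2 kcal/mol reaction energy between the separate, relaxed molecules of the two sides, in electronic energy at B3LYP-D3(BJ)/def2-SVP in the gas phase. The next entries are a -22.8 kcal/mol reaction energy between the separate, relaxed molecules of the two sides, in electronic energy at B3LYP/6-31G(d)//B3LYP-D3(BJ)/def2-SVP in the gas phase and a -39.3 kcal/mol reaction energy between the separate, relaxed molecules of the two sides, in electronic energy at PBE0-D3(BJ)/def2-SVP//B3LYP-D3(BJ)/def2-SVP in the gas phase. The row ends with a -31.9 kcal/mol reaction energy between the separate, relaxed molecules of the two sides, in electronic energy at ωB97M-V/def2-TZVP//B3LYP-D3(BJ)/def2-SVP in the gas phase and a -30.5 kcal/mol reaction energy between the separate, relaxed molecules of the two sides, in electronic energy at ωB97X-D/def2-TZVP//B3LYP-D3(BJ)/def2-SVP in the gas phase.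

That leaves your second question, the shifts, and we keep the same order for them. For the second level in the row, set against B3LYP-D3(BJ)/def2-SVP, B3LYP/6-31G(d)//B3LYP-D3(BJ)/def2-SVP raises the barrier, counted from the separated molecules, by 11.0 kcal/mol; both barriers are in electronic energy in the gas phase. For the third, set against B3LYP-D3(BJ)/def2-SVP, PBE0-D3(BJ)/def2-SVP//B3LYP-D3(BJ)/def2-SVP lowers the barrier, counted from the separated molecules, by 2.4 kcal/mol; both barriers are in electronic energy in the gas phase. For the fourth, set against B3LYP-D3(BJ)/def2-SVP, ωB97M-V/def2-TZVP//B3LYP-D3(BJ)/def2-SVP raises the barrier, counted from the separated molecules, by 5.4 kcal/mol; both barriers are in electronic energy in the gas phase. And for the fifth, set against B3LYP-D3(BJ)/def2-SVP, ωB97X-D/def2-TZVP//B3LYP-D3(BJ)/def2-SVP raises the barrier, counted from the separated molecules, by 7.0 kcal/mol; both barriers are in electronic energy in the gas phase.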